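Start from the reactant, `C=CC[C@@](C)(C=C)C(F)(F)C(F)(F)F`, drawn with labels as `C[C@:6](C(F)(F)C(F)(F)F)([CH2:8][CH:4]=[CH2:7])[CH:1]=[CH2:5]`. C6 is a quaternary carbon. It carries a methyl group, a pentafluoroethyl group, a vinyl arm made of C1 and C5, and an allyl arm that runs from C8 through C4 to C7. Both arms end in a methylene carbon, C5 on one side and C7 on the other.

The product is `C/[C:6](C(F)(F)C(F)(F)F)=[CH:1]\[CH2:5][CH2:7][CH:4]=[CH2:8]`. Reading one drawing against the other, C7-C5 forms between the two terminal carbons, and C8-C6 breaks at the quaternary centre. The double bonds move over by one position. C6-C1 rises to a double bond and C1-C5 drops to a single bond. In the allyl arm, C4-C8 rises to a double bond and C7-C4 drops to a single bond. The methyl and pentafluoroethyl groups stay on C6, which in the product is an alkene carbon. The reacting atoms form a ring of six atoms at the transition state, and the calculation finds it in a chair shape.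

Three things are open. Where on the path does the transition state lie? How high is it? Does the path have one stage or several?

Two conventions come before any number. On energies, unless something else is named, an energy here is an electronic energy at B3LYP-D3(BJ)/def2-SVP in the gas phase, and a barrier is counted from the minimum at the reactant end of the path. On the bonds, by bond order is meant the Wiberg bond order in the IAO basis, by charge the IAO charge.

What is there to look at near the reactant end? The gap between C5 and C7, and the bond that holds C8 to the quaternary carbon. In the computed path, 4% into the stretch of the path in which the bonds change, the electronic energy at B3LYP-D3(BJ)/def2-SVP in the gas phase stands at 10.4 kcal/mol above the minimum at the reactant end of the path; C7-C5 is 2.59 Å long (bond order 0.06), C8-C6 is 1.66 Å long (0.88).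

Where is the top? According to the calculation, the transition state lies at 50% of the stretch of the path in which the bonds change. Read by the bonds themselves, judged by how far the bond changes have come, the transition state is central.

How high is it? The path's own level yields a barrier in electronic energy above the minimum at the reactant end of the path at B3LYP-D3(BJ)/def2-SVP in the gas phase that comes to 27.7 kcal/mol. A single-point energy on the same geometry gives a barrier in electronic energy above the minimum at the reactant end of the path at ωB97M-V/def2-TZVP//B3LYP-D3(BJ)/def2-SVP in the gas phase that comes to 34.7 kcal/mol.

How far along does each of the two sigma bonds pass the midpoint of its change? For the new bond, C7-C5 reaches half of its change at 54% of the stretch of the path in which the bonds change. For the old one, C8-C6 reaches half of its change at 47% of that stretch.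

Is there any stop on the way? As for the course of the energy, the path runs in one stage.

What remains is the side beyond the top, where the same two distances are the thing to watch, one between the former terminal carbons and one between C8 and the carbon that bears the fluorinated group. On that side, 75% into the stretch of the path in which the bonds change, the electronic energy at B3LYP-D3(BJ)/def2-SVP in the gas phase stands at 19.5 kcal/mol above the minimum at the reactant end of the path; C7-C5 is 1.86 Å long (bond order 0.77), C8-C6 is 2.37 Å long (0.16).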